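The question is how the step `C[Si](C)(C)C[C@@H:3]1[CH2:2][N:9]1[N:1]=O>>C[Si](C)(C)C[CH:3]=[CH2:2].O=[N+:1]=[N-:9]` runs from its drawn structures to its transition state and on to its end.

Do C3-N9 and C2-N9 let go of N9 in step, or does one of them run ahead of the other?

As drawn, from left to right, this step is a cheletropic loss of nitrous oxide from an N-nitrosoaziridine.

The answer starts with the drawing. The reactant holds a three-membered ring. Its atoms are C3, C2 and N9. The two carbons differ: C3 carries the trimethylsilylmethyl group and one hydrogen, while C2 carries two hydrogens. N9 bears the nitroso group through N1. Two bonds break, C3-N9 and C2-N9, and no bond forms between atoms that were apart. In the drawn product, C3-C2 rises to a double bond, and so does N9-N1, as the nitrogen atom leaves the ring with N1 and the oxygen.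

That leaves three open matters. How far has each ring bond gone at the saddle point? Where does that point lie between reactant and product? And how high is it?

The ring begins with a C3-N9 distance of 1.45 Å at the reactant end of the path and a C2-N9 distance of 1.44 Å. The saddle point, which has a single imaginary frequency of 339i cm-1, shows lengths of 2.10 Å for C3-N9 and 1.59 Å for C2-N9 at the transition state. To judge progress along the path, note that charges are IAO charges and bond orders are Wiberg bond orders in the IAO basis, at B3LYP-D3(BJ)/def2-SVP. The same structure has C3-N9 with a bond order of 0.32 at the transition state and C2-N9 with a bond order of 0.78. In terms of progress, C3-N9 stands at 66% of its change in bond order, while C2-N9 stands at 18% of its change in bond order. This settles the opening question: along the path C2-N9 lags behind C3-N9. What of the motion across the barrier? C3-N9 makes up 74% of the stretching of the two breaking bonds in the imaginary mode.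

What of the two bonds that stay? The transition state has C3-C2 with a bond order of 1.18 at the transition state and N9-N1 with a bond order of 1.55. As for its place on the path, this is a central transition state, and along the path the bonds change in one stage.

What happens to the charge on the two atoms of the stretched bond? The calculation places a charge of -0.13 e on N9 at the reactant end of the path beside a charge of -0.25 e on N9 at the transition state. For the carbon partner, the pair is a charge of 0.00 e on C3 at the reactant end of the path and a charge of 0.04 e on C3 at the transition state.

Only the energy remains, and here unless something else is named, an energy here is an electronic energy at ωB97M-V/def2-TZVP on geometries from B3LYP-D3(BJ)/def2-SVP in the gas phase, and a barrier is counted from the minimum at the reactant end of the path. The climb to the saddle point comes out as a barrier in electronic energy above the minimum at the reactant end of the path at ωB97M-V/def2-TZVP//B3LYP-D3(BJ)/def2-SVP in the gas phase that comes to 24.7 kcal/mol. The step ends with the alkene and nitrous oxide, at a reaction energy of -24.7 kcal/mol in electronic energy between the minima at the two ends of the path at ωB97M-V/def2-TZVP//B3LYP-D3(BJ)/def2-SVP in the gas phase.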